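On seeing `[H]/N=C/C=C=C` beside `C=CC=C=N`, the forecaster thought of a hydrogen shift within one molecule. What the drawn structures show can be read off directly. In the reactant, `[H]/N=[CH:1]/[CH:5]=[C:3]=C`, H1 sits on the imine carbon C1, which is bonded to C5, and C5 is bonded to C3, the middle carbon of the cumulated unit. In the product, `C=[CH:3][CH:5]=[C:1]=N`, the former H1 sits on C3. Between the two drawings C1-H1 breaks and C3-H1 forms. As drawn, C5-C3 drops to a single bond and C5-C1 rises to a double bond. The reacting atoms C1, C5, C3 and H1 make up a ring of four atoms at the transition state.

The forecaster reasoned that a shift over so short a span would force H1 into a tight bridging position between its two carbon partners. It reasoned that the cumulated unit would have to bend at C3 to receive the hydrogen. The forecaster argued that orbital symmetry would offer no help of the kind that a longer span could give. In the forecaster's view the lone pair on nitrogen could not relay the hydrogen. From these points a high barrier was expected. The forecaster assumed that the two sides would lie close in energy, and it pictured a bridging arrangement that should look symmetric. The transition state was therefore expected to be central, and both contacts of H1 were expected to be stretched by roughly equal amounts.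

The RGD1 data set reports no path followed from this saddle point at a DFT level; it assigned the saddle point to this reaction with a trained classifier. The saddle point and the energies are the set's: electronic energies at B3LYP-D3/TZVP in the gas phase, each side as the set optimised it. Ours, at B3LYP-D3(BJ)/def2-SVP on the set's geometries, are the bond orders (Wiberg, IAO basis) and the IAO charges. The direction told here is the opposite of the one that the set lists, and the barrier at the set's level is counted from the set's own energies of the saddle point and of the side told here as the reactant.

The geometry of the four-membered ring comes first. The optimised saddle point has C1-H1 measuring 1.44 Å at the transition state. On this breaking bond, the forecast of 1.45 Å for C1-H1 is 0.01 Å longer than the calculated value and counts as a hit. The contact on the other side of the ring appears as C3-H1 measuring 1.45 Å. The forecast of 1.47 Å for C3-H1 is 0.02 Å longer than the calculated value and counts as a hit.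

The bond orders describe the same picture in another measure. For the two bonds to hydrogen the analysis yields a bond order of 0.44 for C1-H1 and a bond order of 0.44 for C3-H1. The carbon skeleton of the ring shows a bond order of 1.49 for C5-C3 and a bond order of 1.33 for C5-C1. Expressed as shares of the whole change between reactant and product, C1-H1 stands at 53% of its change in bond order, and C3-H1 stands at 46% of its change in bond order. On average the two forming and breaking bonds stand at 50% of their change in bond order. As to where the saddle point stands between the two sides, the blind forecast that the transition state would be central holds: the saddle point is central.

The energies remain. The balance of the step is a reaction energy of -6.9 kcal/mol. At the set's level the step runs further downhill than the forecaster assumed in placing the two sides close in energy. For the back reaction the data set's energies imply a 70.6 kcal/mol reverse barrier above the product. In the direction told here the saddle point corresponds to a barrier above the reactant that comes to 63.7 kcal/mol. Against that figure, the blind forecast of 63.0 kcal/mol for the barrier lies 0.7 kcal/mol under the calculated value and counts as a hit.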